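Here is today's step, so take a good look at it: `N#C[C:8]1=[C:9](C#N)[C@:5]2(c3cc(F)cc(F)c3)[CH:7]=[CH:2][C@H:4]1[CH2:11][CH2:10]2>>N#C[c:8]1[c:9](C#N)[c:5](-c2cc(F)cc(F)c2)[cH:7][cH:2][cH:4]1.[CH2:11]=[CH2:10]`. Which bonds have to be made and which broken? Two have to break, C5-C10 and C4-C11, and no bond forms between atoms that start out unbonded. What gets made is bond order. C11-C10 rises to a double bond, and that pair of carbons leaves as ethene, `C=C`.

Now read the reactant, `N#C[C:8]1=[C:9](C#N)[C@:5]2(c3cc(F)cc(F)c3)[CH:7]=[CH:2][C@H:4]1[CH2:11][CH2:10]2`. What do you see at C4 and C5? They are the two bridgeheads of a bicyclic skeleton, joined by three bridges of two carbons each. C7 and C2 carry one double bond; C9 and C8 carry the other double bond and one cyano group each; C10 and C11 form the saturated bridge. C5 also bears the difluorophenyl group, and C4 bears a hydrogen. Take away the saturated bridge, and what remains? A six-membered ring of C5, C9, C8, C4, C2 and C7. Each of these six carbons ends up in the benzene ring of the product, `N#C[c:8]1[cH:4][cH:2][cH:7][c:5](-c2cc(F)cc(F)c2)[c:9]1C#N`. So C5-C9, C5-C7, C8-C4 and C4-C2, all drawn single in the reactant, gain double-bond character, while C9-C8 and C2-C7, drawn double in the reactant, become ring bonds of that benzene ring. The two cyano groups stay on C8 and C9, and the difluorophenyl group stays on C5. You start with one molecule and finish with two. How high is the barrier on the way there?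

Each number in a solvent rests on single points at the gas-phase geometries, in electronic energy at B3LYP-D3(BJ)/def2-SVP, and is set against the gas phase; the barrier is counted from the minimum at the reactant end of the path; up to 0.5 kcal/mol counts as about the same. The calculation gives this step a barrier of 30.1 kcal/mol in the gas phase. In acetonitrile the conductor-like model lowers the barrier by 0.6 kcal/mol and SMD lowers it by 0.1 kcal/mol: the second counts as about the same as in the gas phase. In toluene the conductor-like model lowers the barrier by 0.3 kcal/mol and SMD raises it by 0.3 kcal/mol: both count as about the same as in the gas phase. In the conductor-like model the barrier comes out about the same in acetonitrile and in toluene: 0.3 kcal/mol apart. The charges are IAO charges. The labelled atoms are the eight carbons C2, C4, C5, C7, C8, C9, C10 and C11 of the bicyclic skeleton as drawn, and at them C5-C10 and C4-C11 break, C11-C10 rises to a double bond, and C5-C9, C5-C7, C8-C4, C4-C2, C9-C8 and C2-C7 change their bond order. The labelled atoms bear about as much charge, whatever its sign, at the transition state as at the reactant end of the path. In every 100 steps computed alike whose labelled atoms bear about as much charge, signs aside, at the transition state, acetonitrile in the conductor-like model lowers the barrier in 46, raises it in 18 and leaves it about the same in 36: this step belongs to the 46 with the lower barrier; in SMD acetonitrile leaves this step's barrier about the same.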